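`CCOC(=O)c1cc2cc(-c3cc[c:4]([Br:3])cc3)ccc2oc1=O.[Cu:1]<-1([N:2]2C(=O)CCC2)<-[n]2c(-c3[n]1cccc3)cccc2`

A: The organic partner is a coumarin with an ethyl ester on its lactone ring and a phenyl group on its benzene ring, and on that phenyl group C4 carries Br3. Where is it bound at the end?

B: Here is the step, the aryl bromide with the bipyridine copper pyrrolidinone complex: `CCOC(=O)c1cc2cc(-c3cc[c:4]([Br:3])cc3)ccc2oc1=O.[Cu:1]<-1([N:2]2C(=O)CCC2)<-[n]2c(-c3[n]1cccc3)cccc2>>[Cu:1]<-1([N:2]2CCCC2=O)(<-[n]2ccccc2-c2[n]1cccc2)([c:4]1ccc(-c2cc3cc(C(OCC)=O)c(=O)oc3cc2)cc1)[Br:3]`. As drawn, Cu1-C4 and Cu1-Br3 form while C4-Br3 breaks.

A: And what sits on the metal?

B: At the start Cu1 holds bipyridine and a deprotonated pyrrolidinone. The two drawn molecules form a single complex at the start. The aryl halide is not yet bound to Cu1 at the start, and its approach is part of the climb.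

A: What kind of step is this?

B: As drawn, the step is an oxidative addition of an aryl halide to a neutral copper complex.

A: And the method?

B: Energies and coordinates come from a neural network potential, OrbMol v2.

A: What did the forecaster have to go on?

B: The forecaster was given the drawing, the kind of step, the method and a note on the starting form, but no number. The forecaster took the metal as a low-valent centre, made more nucleophilic by the neutral chelate and the strong anionic nitrogen donor, yet reluctant to be oxidised, and it looked for an uphill step with a substantial barrier. It allowed the remote, twisted coumarin ester only a little help, as a mild withdrawing group that aided the flow of density from the metal into the carbon-bromine antibonding orbital. It counted the stacking contacts lost from the bound start as an added cost, and it saw nothing in the gas phase to stabilise the charge separation at the transition state. The crowded copper product, it argued, had strong Cu1-C4 and Cu1-Br3 bonds that did not fully repay the broken bond and the cost of oxidation, which left the end well above the start with a modest fall back from the saddle point. It pictured a late saddle point shared among Cu1, C4 and Br3, with Cu1-C4 nearly formed and C4-Br3 well stretched.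

A: What did the calculation find?

B: OrbMol v2 aims to copy ωB97M-V/def2-TZVPD, and a small network trained at this level on similar steps corrected the electronic energies. The complex was taken as a singlet throughout. The zero is the first minimum, in gas-phase electronic energy, save where noted. The step needs a climb of 35.2 kcal/mol in electronic energy to the saddle point. The start is one located arrangement of the partners, in one conformer, which need not be the lowest. The guess for the barrier in electronic energy, 29.0 kcal/mol, proved 6.2 kcal/mol too low.

A: And in free energy?

B: The step carries a barrier of 33.6 kcal/mol in free energy (298 K, one atmosphere, low modes after Grimme). The thermal terms stem from the uncorrected potential. The electronic energies hold no zero-point energy.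

A: Where does the end sit?

B: The end lies 26.9 kcal/mol above the start in electronic energy. That leaves a return barrier of 8.3 kcal/mol in electronic energy. On end minus start in electronic energy the forecaster offered 13.0 kcal/mol, which is 13.9 kcal/mol too low. The free energy of the step at 298 K comes to 24.5 kcal/mol.

A: How does the breaking bond run?

B: C4-Br3 passes from 1.90 Å through 2.29 Å in the transition structure to 2.95 Å. For C4-Br3 at the transition state the guess came to 2.25 Å, 0.04 Å too short.

A: And the new bonds at the metal?

B: Cu1-C4 moves from 2.02 Å at the saddle to 1.90 Å in the product form. On Cu1-C4 in the transition state the forecaster gave 1.98 Å, which is 0.04 Å too short. Cu1-Br3 is 2.35 Å at the saddle and 2.31 Å in the product form. Cu1-N2 goes from 1.96 Å in the transition structure to 1.88 Å in the product form.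

A: And the angle at Cu1?

B: The angle C4-Cu1-Br3 runs from 63° at the saddle point to 88° in the product form. This is a single step of the cycle, from a complex taken as already formed. Copper holds one nitrogen of the chelating ligand only loosely at the end of this step.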